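`C[C:4](C)=[S+:1][O-:7].CO/[CH:2]=[CH:3]/C=O`

Which bonds have to be made and broken here, and where do C4-C2 and O7-C3 come in? Read the step as drawn: `C[C:4](C)=[S+:1][O-:7].CO/[CH:2]=[CH:3]/C=O>>CO[C@@H:2]1[C:4](C)(C)[S:1][O:7][C@H:3]1C=O`. The step drawn here, read from left to right, is a 1,3-dipolar cycloaddition of a sulfine (a thiocarbonyl oxide) to an alkene.

On the left you have two molecules. In the sulfine, C4 carries two methyl groups and is double-bonded to S1, and S1 is bonded to O7, with a formal positive charge on S1 and a formal negative charge on O7. Its partner is an alkene with a double bond between C2 and C3, each of which carries one hydrogen. What else sits on those two carbons? C2 bears a methoxy group and C3 a formyl group, and these two groups are drawn trans across the double bond.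

Which bonds are new on the product side? C4-C2 forms, and O7-C3 forms. And what is gone? C4-S1 drops to a single bond, and C2-C3 drops to a single bond. The product is one molecule with a saturated five-membered ring of C4, S1, O7, C3 and C2, and it has no formal charges. What of C2 and C3 there? Each is a stereocentre, drawn with a defined configuration.

The energies are electronic, in the gas phase; one set of geometries, optimised at B3LYP-D3(BJ)/def2-SVP, serves both levels; by reaction energy is meant the difference between the separate, relaxed molecules of the two sides. This step's reaction energy reads -27.5 kcal/mol at B3LYP-D3(BJ)/def2-SVP and -21.8 kcal/mol at ωB97M-V/def2-TZVP; that is a shift of +5.7 kcal/mol. For this class (512 counted steps), the shift has a median of +8.1 kcal/mol, eight of ten from +6.5 kcal/mol to +9.6 kcal/mol; this step, one of those counted, lies under that span. For a further step in this class, add 8.1 kcal/mol to its reaction energy at B3LYP-D3(BJ)/def2-SVP to estimate the one at ωB97M-V/def2-TZVP, allowing 1.6 kcal/mol (how far that span reaches from its median); the margin tells how well the one level can stand in for the other in this class, not how accurate either is. This step by the rule: -27.5 kcal/mol plus 8.1 kcal/mol comes to -19.4 kcal/mol; at ωB97M-V/def2-TZVP the calculation gives -21.8 kcal/mol, 2.4 kcal/mol away, outside the margin.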